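Question: for the rearrangement `CC(C)(C)[C@H:1]([CH:2]=[CH2:7])[O:5][C:3](C)=[CH2:6]>>CC(C)(C)/[CH:1]=[CH:2]/[CH2:7][CH2:6][C:3](C)=[O:5]`, how high is the barrier, how long are the two reacting bonds at the saddle point, and where along the path does that saddle point lie?

On seeing the structures, the forecaster thought of a sigmatropic shift that turns an allyl vinyl ether into an unsaturated ketone. The drawn structures set the frame. In `CC(C)(C)[C@H:1]([CH:2]=[CH2:7])[O:5][C:3](C)=[CH2:6]` the atom C1 bears the tert-butyl group and O5, C2 and C7 make up the allyl double bond, and C3 carries a methyl group and the methylene end C6. On the way to `CC(C)(C)/[CH:1]=[CH:2]/[CH2:7][CH2:6][C:3](C)=[O:5]` the bond C6-C7 forms and O5-C1 breaks. C3-O5 rises to a double bond, and C1-C2 rises to a double bond. C6-C3 drops to a single bond, and so does C2-C7. The reacting atoms form a ring of six atoms at the transition state, and its shape is a chair.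

The forecaster reasoned that a strong carbonyl group and a new carbon-carbon single bond would pay for the bonds given up. It expected an exothermic step, so the transition state should look like the reactant and lie early. The forecaster thought that unactivated ethers of this kind would need a barrier of the usual size for such shifts. It argued that the substituent on C1 should steady the positive character growing there as the oxygen leaves. The forecaster reasoned that the methyl group on C3 would feed the developing carbonyl group, so the barrier was expected to come out somewhat trimmed. For the geometry, the forecaster pictured the breaking carbon-oxygen bond as stretched yet still present, helped along by the substituted C1. The forming carbon-carbon bond should in its view be the longer of the two distances.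

Now to the optimised saddle point, geometry before energy. The new carbon-carbon contact appears as C6-C7 measuring 2.39 Å at the transition state, on its way to C6-C7 measuring 1.54 Å at the product end of the path. The blind forecast of 2.25 Å for C6-C7 at the transition state was 0.14 Å too short, which counts as a hit. The bond to oxygen starts with O5-C1 measuring 1.43 Å at the reactant end of the path, and the saddle point has O5-C1 measuring 1.93 Å at the transition state. On this distance, the forecast of 2.00 Å for O5-C1 was 0.07 Å too long, which counts as a hit.

How far have the bonds come? A word on terms: by bond order is meant the Wiberg bond order in the IAO basis, by charge the IAO charge, at B3LYP-D3(BJ)/def2-SVP. The calculation finds that C6-C7 has covered 29% of the way to its product bond order at the transition state and that O5-C1 has covered 54% of the way to its product bond order. Across both, on average the two forming and breaking bonds stand at 42% of their change in bond order. As to the place of the saddle point on the path, the blind forecast that the transition state would be early does not hold: the saddle point is central.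

There remains the energy, and its convention comes with it: unless something else is named, an energy here is an electronic energy at ωB97M-V/def2-TZVP on geometries from B3LYP-D3(BJ)/def2-SVP in the gas phase, and a barrier is counted from the reactant at its lowest located minimum. The two sides of the reaction are linked by a reaction energy in electronic energy between the separate, relaxed molecules of the two sides at ωB97M-V/def2-TZVP//B3LYP-D3(BJ)/def2-SVP in the gas phase that comes to -19.1 kcal/mol. The climb to the chair comes out as a barrier of 30.5 kcal/mol in electronic energy above the reactant at its lowest located minimum at ωB97M-V/def2-TZVP//B3LYP-D3(BJ)/def2-SVP in the gas phase. The blind forecast of 24.0 kcal/mol for the barrier in electronic energy above the reactant at its lowest located minimum at ωB97M-V/def2-TZVP//B3LYP-D3(BJ)/def2-SVP in the gas phase was 6.5 kcal/mol too low.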